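On seeing `O=[C:5]([N:9]=[N+:2]=[N-:7])[c:8]1ccccc1C(F)F>>[N:7]#[N:2].O=[C:5]=[N:9][c:8]1ccccc1C(F)F`, the forecaster pictured one coupled motion. The step drawn here, read from left to right, is a Curtius rearrangement. Reading the drawing for my own notes: C5 is the carbonyl carbon, and it carries C8 of the benzene ring on one side and the azide chain N9, N2, N7 on the other. A difluoromethyl group stands on the ring carbon next to C8. C8-C5 breaks, N9-N2 breaks and C8-N9 forms. C5-N9 rises to a double bond, N2-N7 rises to a triple bond, and the carbonyl oxygen stays on C5. The right-hand side of the drawing has two molecules: dinitrogen, made of N2 and N7, and the molecule in which the ring now stands on N9. None of the bonds inside the ring or inside the difluoromethyl group changes.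

The forecaster reasoned that C8 would shift onto N9 and would deliver electron density there as N9-N2 lengthened. The aryl ring should migrate reasonably well through its pi system. The forecaster argued that the two fluorines would draw electron density out of the ring and would leave C8 somewhat less nucleophilic toward N9. That should slow the shift a little and should put the barrier a bit above that of a plain aryl group. The forecaster inferred its figure from gas-phase barriers of this family. The forecaster thought that N9-N2 would be clearly stretched from its double-bond length since the loss of dinitrogen would drive the process. The incoming C8-N9 contact should still be long and C8-C5 should be only partly broken. The forecaster concluded that neither change would be near completion and that the transition state would be central.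

Turning to the calculation, a convention for the energies: unless something else is named, an energy here is an enthalpy at ωB97M-V/def2-TZVP on geometries from B3LYP-D3(BJ)/def2-SVP in the gas phase, and a barrier is counted from the minimum at the reactant end of the path. How high is the climb? On the geometries optimised at B3LYP-D3(BJ)/def2-SVP, the saddle point's and those of the minima on both sides, the barrier in enthalpy above the minimum at the reactant end of the path in the gas phase comes to 34.6 kcal/mol at B3LYP-D3(BJ)/def2-SVP, 28.5 kcal/mol at B3LYP-D3(BJ)/def2-TZVP, 31.8 kcal/mol at M06-2X/6-31G(d), 37.2 kcal/mol at ωB97X-D/def2-SVP and 26.2 kcal/mol at ωB97M-V/def2-TZVP. The blind forecast of 28.0 kcal/mol for the barrier in enthalpy above the minimum at the reactant end of the path at ωB97M-V/def2-TZVP//B3LYP-D3(BJ)/def2-SVP in the gas phase was 1.8 kcal/mol too high, which counts as a hit. Across the full step the calculation arrives at a reaction energy in enthalpy between the minima at the two ends of the path at ωB97M-V/def2-TZVP//B3LYP-D3(BJ)/def2-SVP in the gas phase that comes to -58.4 kcal/mol. Two comparisons for these notes come next. Going from the gas phase to a conductor-like polarizable continuum model of acetonitrile at B3LYP-D3(BJ)/def2-SVP, in electronic energy, lowers the barrier, counted from the reactant at its lowest located minimum, by 2.2 kcal/mol. Going from the gas phase to a conductor-like polarizable continuum model of toluene at B3LYP-D3(BJ)/def2-SVP, in electronic energy, lowers the barrier, counted from the reactant at its lowest located minimum, by 1.2 kcal/mol.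

Now the geometry at the top of the climb. Which atoms are doing the moving there? Along the reaction coordinate the calculation has a single imaginary frequency of 578i cm-1. Of the stretching of the three forming and breaking bonds in the imaginary mode, N9-N2 makes up 70%. Of the stretching of the three forming and breaking bonds in the imaginary mode, C8-N9 makes up 28%.

Bond by bond, then, beginning with the link to the departing nitrogen pair. That link comes with N9-N2 measuring 1.24 Å at the reactant end of the path, then N9-N2 measuring 1.77 Å at the transition state. The forecast of 1.70 Å for N9-N2 was 0.07 Å too short, which counts as a hit. On the new contact, the optimised structure has C8-N9 measuring 2.12 Å. The forecast of 2.05 Å for C8-N9 was 0.07 Å too short, which counts as a hit. The ring-to-carbonyl bond has C8-C5 measuring 1.49 Å at the reactant end of the path, then C8-C5 measuring 1.57 Å at the transition state.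

How far has each bond come? That needs a definition: the charges are IAO charges and the bond orders are of Wiberg's kind, in the IAO basis, at B3LYP-D3(BJ)/def2-SVP. The three bonds of the shift carry C8-N9 with a bond order of 0.19 at the transition state, C8-C5 with a bond order of 0.79 and N9-N2 with a bond order of 0.51. Alongside them stand C5-N9 with a bond order of 1.40 and N2-N7 with a bond order of 2.86. For N2 the calculated charges are 0.36 e on N2 at the reactant end of the path and 0.15 e on N2 at the transition state. Put as progress, N9-N2 has covered 65% of the way to its product bond order. For the new contact, C8-N9 has covered 16% of the way to its product bond order. C8-C5 has covered 22% of the way to its product bond order. The three forming and breaking bonds have made 34% of their change in bond order on average. Along the path C8-N9 lags behind N9-N2. As for the position of the saddle point on the path, the blind forecast that the transition state would be central does not hold: the saddle point is early.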